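`COC(=O)[c:4]1c(=O)o[cH:5][cH:7][cH:6]1.C[C:9](F)=[CH2:2]`

To see which bonds are made and broken at C2, C4, C5 and C9, start from the reaction as drawn: `COC(=O)[c:4]1c(=O)o[cH:5][cH:7][cH:6]1.C[C:9](F)=[CH2:2]>>COC(=O)[C@:4]12C(=O)O[C@H:5]([CH:7]=[CH:6]1)[C@:9](C)(F)[CH2:2]2`. The step drawn here, read from left to right, is a Diels-Alder reaction of a 2-pyrone with an alkene.

The left side holds two molecules. One is the pyrone, `COC(=O)[c:4]1[cH:6][cH:7][cH:5]oc1=O`, a six-membered lactone ring of five carbons and one oxygen. C4 stands next to the ring carbonyl carbon and carries a methyl ester group. C5 is bonded to the ring oxygen and carries one hydrogen. C6 and C7, each with one hydrogen, link C4 to C5. The other molecule is the alkene, `[CH2:2]=[C:9](C)F`, with C2 as its methylene end, while C9 carries a fluorine and a methyl group.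

The right side holds one molecule, `COC(=O)[C@@:4]12[CH:6]=[CH:7][C@@H:5](OC1=O)[C@:9](C)(F)[CH2:2]2`, a bicyclic lactone with three bridges of two atoms each. These bridges link C4 and C5: the lactone carbonyl carbon with the ring oxygen, C6 with C7, and C2 with C9.

Two bonds form. C4-C2 joins the methylene end to the carbon bearing the ester group, and C5-C9 joins the carbon bearing fluorine and methyl to the carbon next to the ring oxygen. No bond breaks outright in the drawing. C2-C9 drops to a single bond. In the pyrone ring, C4-C6 and C7-C5 each drop to a single bond, and C6-C7 rises to a double bond. On the product side, C4 has four carbon neighbours and no hydrogen, C5 keeps its hydrogen beside the oxygen and two carbons, and C9 is bonded to fluorine and three carbons.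

The comparison is of electronic energies in the gas phase; the geometries come from B3LYP-D3(BJ)/def2-SVP and stay the same at both levels; reaction energies are differences between the separate, relaxed molecules of the two sides. For this step the calculation gives a reaction energy of -16.1 kcal/mol at B3LYP/def2-SVP and of -25.6 kcal/mol at B3LYP-D3(BJ)/def2-SVP; the shift is -9.5 kcal/mol. Within the class, over 317 counted steps, the median shift is -10.4 kcal/mol and eight of ten fall between -12.2 kcal/mol and -8.8 kcal/mol; among those counted, this step lies inside that span. On a further step of the class, take 10.4 kcal/mol off the value at B3LYP/def2-SVP, and the result estimates its reaction energy at B3LYP-D3(BJ)/def2-SVP, usually to within 1.8 kcal/mol, as far as that span reaches from the median; the margin tells how well the one level can stand in for the other in this class, not how accurate either is. Worked on this step, -16.1 kcal/mol less 10.4 kcal/mol makes -26.5 kcal/mol; the calculation at B3LYP-D3(BJ)/def2-SVP has -25.6 kcal/mol; 0.9 kcal/mol apart, inside the margin.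

How often such an estimate holds was counted on some computed cases of the class; for further cases it may hold less often.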